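`FC(F)(F)[C:2]1=[CH:5][C@H:7]2O[C@@H:8]1[CH:4]=[CH:9]2`

C7-C5 and C8-C2 are the two bonds that have to break in `FC(F)(F)[C:2]1=[CH:5][C@H:7]2O[C@@H:8]1[CH:4]=[CH:9]2>>FC(F)(F)[C:2]#[CH:5].o1[cH:7][cH:9][cH:4][cH:8]1`, and no bond between two unbonded atoms has to be made. The step drawn here, read from left to right, is a retro-Diels-Alder loss of an alkyne from a 7-oxanorbornadiene to a furan. The left side holds one molecule, `FC(F)(F)[C:2]1=[CH:5][C@@H:7]2[CH:9]=[CH:4][C@H:8]1O2`, a bicyclic compound: a six-membered carbon ring spanned by an oxygen bridge. The right side holds two molecules, the alkyne `[CH:5]#[C:2]C(F)(F)F` and the furan `[cH:4]1[cH:9][cH:7]o[cH:8]1`. The furan is a five-membered ring of one oxygen and four carbons. The oxygen bridge of the reactant joins C7 and C8, and these two atoms end up in the furan with C9 and C4. C2 and C5 leave as the alkyne. C2 bears the trifluoromethyl group, the one substituent on the skeleton, and C5 bears a hydrogen, as do C7 and C8. In the reactant, C2-C5 is drawn as a double bond; in the alkyne it is a triple bond, with the trifluoromethyl group at one end and the hydrogen at the other. With the furan drawn in alternating bonds, C7-C9 and C4-C8 rise to double bonds, and C9-C4 drops to a single bond. C7 and C8 are stereocentres in the reactant as drawn; the furan has none.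

The level is B3LYP-D3(BJ)/def2-SVP in the gas phase, for geometries and harmonic frequencies too; the class is one in which one molecule becomes two; each reaction energy is the difference between the separate, relaxed molecules of the two sides: what the product side has, less what the reactant side has. The electronic reaction energy of this step, 19.2 kcal/mol, becomes 15.7 kcal/mol with zero-point energy: the correction amounts to -3.5 kcal/mol. The correction is a change in zero-point energy, the energy that every vibration keeps even at absolute zero: where one molecule splits, some of its vibrations turn into translation and rotation of the two parts, which takes from the product side's zero-point energy. Class aside, over 8,144 computed steps in which one molecule becomes two, none larger than 24 non-hydrogen atoms, around a median of -3.8 kcal/mol, four in five of the corrections lie from -5.0 kcal/mol to -2.4 kcal/mol; a step of an unknown class can go by this: take 3.8 kcal/mol off its electronic reaction energy, give or take 1.4 kcal/mol. Among 242 counted steps of this class the median correction is -3.8 kcal/mol; -4.4 kcal/mol to -3.0 kcal/mol holds four in five; the step told here stands inside that range. To estimate the reaction energy with zero-point energy of a further step of this class, take 3.8 kcal/mol off its electronic reaction energy and allow 0.8 kcal/mol, that range's farthest reach from its median; what the margin covers is the correction's spread, not the error of a reaction energy. The coarser rule, worked on this step, gives 15.4 kcal/mol where the calculation has 15.7 kcal/mol: 0.3 kcal/mol apart, inside the coarser rule's margin of 1.4 kcal/mol. The class's rule, worked likewise: 19.2 kcal/mol less 3.8 kcal/mol gives 15.4 kcal/mol, 0.3 kcal/mol from the computed 15.7 kcal/mol, inside the class's margin of 0.8 kcal/mol; the two estimates are equally close.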